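The question: what barrier and what reaction energy does the step `C[N+:4]([C-:9](Cl)[CH:6]=[CH2:7])=[CH2:2]>>C[N:4]1[C:9](Cl)=[CH:6][CH2:7][CH2:2]1` have at each of four levels of theory, with the optimised structures left as they are?

On the left, N4 carries a methyl group and a positive formal charge, and it is double-bonded to the methylene carbon C2. Its other neighbour, C9, carries a negative formal charge and a chlorine atom. C9 is also bonded to C6 of a vinyl group whose end carbon is the methylene carbon C7. The two methylene ends, C2 and C7, are the atoms that have to meet.

The step drawn here, read from left to right, is a 1,5-electrocyclisation of a C-vinyl azomethine ylide.

Read from the drawing, C2-C7 forms. N4-C2 drops to a single bond, C9-C6 rises to a double bond, and C6-C7 drops to a single bond. The product `C[N:4]1[CH2:2][CH2:7][CH:6]=[C:9]1Cl` is a five-membered ring of N4, C9, C6, C7 and C2. The methyl group stays on N4, the chlorine stays on C9, and the formal charges are gone.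

The saddle point between these two structures and the minima on both sides were optimised at B3LYP-D3(BJ)/def2-SVP, and each other level is a single point on those same structures. What is open? How high does the saddle point stand at each level, what is the energy between the two sides, and by how much does each single point differ from the level of the optimisation?

Barriers are counted from the reactant at its lowest located minimum; unless something else is named they are given in electronic energy, in the gas phase, at B3LYP-D3(BJ)/def2-SVP.

At the level of the optimisation, the step has a 12.1 kcal/mol barrier in electronic energy above the reactant at its lowest located minimum at B3LYP-D3(BJ)/def2-SVP in the gas phase. The first single point comes to a 10.2 kcal/mol barrier in electronic energy above the reactant at its lowest located minimum at ωB97M-V/def2-TZVP//B3LYP-D3(BJ)/def2-SVP in the gas phase. The remaining two levels share one functional and take one basis set after the other, and the calculation arrives at a 10.2 kcal/mol barrier in electronic energy above the reactant at its lowest located minimum at ωB97X-D/def2-SVP//B3LYP-D3(BJ)/def2-SVP in the gas phase. The other basis set brings a 10.5 kcal/mol barrier in electronic energy above the reactant at its lowest located minimum at ωB97X-D/6-311+G(d,p)//B3LYP-D3(BJ)/def2-SVP in the gas phase.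

Now the energy between the two sides, in the same order of levels. The level of the optimisation yields a reaction energy of -37.5 kcal/mol in electronic energy between the separate, relaxed molecules of the two sides at B3LYP-D3(BJ)/def2-SVP in the gas phase. The first single point comes to a reaction energy of -45.3 kcal/mol in electronic energy between the separate, relaxed molecules of the two sides at ωB97M-V/def2-TZVP//B3LYP-D3(BJ)/def2-SVP in the gas phase. The next one gives a reaction energy of -46.7 kcal/mol in electronic energy between the separate, relaxed molecules of the two sides at ωB97X-D/def2-SVP//B3LYP-D3(BJ)/def2-SVP in the gas phase. The last one brings a reaction energy of -45.1 kcal/mol in electronic energy between the separate, relaxed molecules of the two sides at ωB97X-D/6-311+G(d,p)//B3LYP-D3(BJ)/def2-SVP in the gas phase.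

What remains is the difference between each single point and the level of the optimisation, again in the same order. In electronic energy in the gas phase, the change from B3LYP-D3(BJ)/def2-SVP to ωB97M-V/def2-TZVP//B3LYP-D3(BJ)/def2-SVP lowers the barrier, counted from the reactant at its lowest located minimum, by 1.9 kcal/mol. For the next single point, in electronic energy in the gas phase, the change from B3LYP-D3(BJ)/def2-SVP to ωB97X-D/def2-SVP//B3LYP-D3(BJ)/def2-SVP lowers the barrier, counted from the reactant at its lowest located minimum, by 1.9 kcal/mol. For the last one, in electronic energy in the gas phase, the change from B3LYP-D3(BJ)/def2-SVP to ωB97X-D/6-311+G(d,p)//B3LYP-D3(BJ)/def2-SVP lowers the barrier, counted from the reactant at its lowest located minimum, by 1.6 kcal/mol.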